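Question: what happens, bond by bond and in energy, when the bromoalkyne and the cyclic borane react?

The answer starts from the drawing: `Br[C:4]#[CH:1].C1CO[BH:7]O1>>Br/[CH:4]=[CH:1]/[B:7]1OCCO1`. On the left, C4 carries the bromine atom and C1 carries a hydrogen atom, and a triple bond joins the two carbons. The second partner, `[BH:7]1OCCO1`, is a five-membered ring of one boron, two oxygen and two carbon atoms. B7 in that partner has its two ring oxygens as neighbours, and its third neighbour is H7.

On the right, B7 stands on C1 and the former H7 stands on C4, so C1-B7 forms and C4-H7 forms, while B7-H7 breaks. Two bonds form and one breaks. C1-C4 is drawn triple on the left and double on the right. The bromine atom stays on C4, and C1 keeps its hydrogen atom, so C4 ends up with bromine, the former H7 and C1 as neighbours, and C1 with hydrogen, B7 and C4. The ring around B7 is drawn whole on both sides, and B7 has three neighbours on both sides: the two ring oxygens and, in place of H7, C1.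

The step drawn here, read from left to right, is a hydroboration of an alkyne by a free monomeric borane, boron and hydrogen adding to one side over four centres.

Unless the sentence names something else, read every energy as electronic energy at B3LYP-D3(BJ)/def2-SVP in the gas phase and every barrier as measured from the complex of the two partners. The bond orders are of Wiberg's kind, in the IAO basis.

The reading of the path starts at the three bonds that are redrawn, C1-B7, C4-H7 and B7-H7. At 3% of the stretch of the path in which the bonds change, the electronic energy at B3LYP-D3(BJ)/def2-SVP in the gas phase is 20.7 kcal/mol above the complex of the two partners, with C1-B7 at 2.27 Å (bond order 0.15), C4-H7 at 2.31 Å (0.00), B7-H7 at 1.20 Å (0.93).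

Where does the transition state lie? The transition state comes at 32% of the stretch of the path in which the bonds change. Is that early or late? Early or late is judged here by the bond orders: on average the three forming and breaking bonds have come 31% of their way at the transition state (early under 40%, late over 60%), which makes it early; the place on the way, in per cent of the stretch, is a second measure.

How high is it? The calculation gives a 38.3 kcal/mol barrier at B3LYP-D3(BJ)/def2-SVP in the gas phase, in electronic energy, above the complex of the two partners. Beside it stands a 39.5 kcal/mol barrier at ωB97M-V/def2-TZVP//B3LYP-D3(BJ)/def2-SVP in the gas phase, in electronic energy, above the complex of the two partners. The path has a single stage.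

Then the same three bonds come back into view: C1-B7, C4-H7 and B7-H7. At 98% of the stretch of the path in which the bonds change, the electronic energy at B3LYP-D3(BJ)/def2-SVP in the gas phase is 23.3 kcal/mol below the complex of the two partners, with C1-B7 at 1.54 Å (bond order 0.92), C4-H7 at 1.10 Å (0.89), B7-H7 at 1.99 Å (0.04).

The path goes on beyond the point at 98% of that stretch: the energy there is still 33.4 kcal/mol above the minimum at the product end of the path. The step carries a reaction energy of -56.7 kcal/mol at B3LYP-D3(BJ)/def2-SVP in the gas phase, in electronic energy, between the minima at the two ends of the path.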